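`Cl/[CH:6]=[CH:4]/[CH:7]=[CH2:9].Clc1ccccc1[CH:3]=[O:1]`

As drawn, both reactions join the same diene, `Cl/[CH:6]=[CH:4]/[CH:7]=[CH2:9]`, with its chlorine on C6, to an aldehyde whose carbonyl carbon C3 bears either a 2-chlorophenyl group, `Clc1ccccc1[CH:3]=[O:1]`, or a difluoromethyl group, `FC(F)[CH:3]=[O:1]`. For the first of these the reaction reads `Cl/[CH:6]=[CH:4]/[CH:7]=[CH2:9].Clc1ccccc1[CH:3]=[O:1]>>Clc1ccccc1[C@H:3]1[C@H:6](Cl)[CH:4]=[CH:7][CH2:9][O:1]1`. Two bonds form, C6-C3 and C9-O1, and a ring of six atoms closes around them. In the same step C3-O1 drops to a single bond, as do C6-C4 and C7-C9, and C4-C7 rises to a double bond. The varied group stands directly on C3, an atom that gains a bond, and the chlorine stands on C6, the atom at the other end of that bond.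

The forecaster reasoned that the difluoromethyl group would pull electron density from C3 and make that carbon markedly more electrophilic. The phenyl ring of the other aldehyde was expected to conjugate with the carbonyl, and that conjugation should be largely lost as C3 becomes tetrahedral. The ortho chlorine was expected to be too far removed to compensate. The forecaster concluded that the difluoromethyl member would have the lower barrier, and it guessed a definite gap between the two.

Unless something else is named, barriers are counted from the separated molecules and given in electronic energy, in the gas phase, at ωB97M-V/def2-TZVP//B3LYP-D3(BJ)/def2-SVP. The members are compared by their exo transition states, and the endo ones are left out. The blind forecast that the difluoromethyl member would have the lower barrier holds: the barrier in electronic energy above the separated molecules at ωB97M-V/def2-TZVP//B3LYP-D3(BJ)/def2-SVP in the gas phase for the difluoromethyl member, 23.0 kcal/mol, is lower than that for the 2-chlorophenyl member, 27.2 kcal/mol. On the size of the gap, the blind forecast of 5.0 kcal/mol for the gap by which the difluoromethyl member would lie below the other, both barriers taken in electronic energy above the separated molecules at ωB97M-V/def2-TZVP//B3LYP-D3(BJ)/def2-SVP in the gas phase, came out 0.8 kcal/mol too large, which counts as a hit. Between the two members, the barrier in electronic energy above the separated molecules at ωB97M-V/def2-TZVP//B3LYP-D3(BJ)/def2-SVP in the gas phase of the difluoromethyl member lies 4.2 kcal/mol below that of the 2-chlorophenyl member. For comparison, the barrier in electronic energy above the separated molecules at B3LYP-D3(BJ)/def2-SVP in the gas phase for the 2-chlorophenyl member, 21.1 kcal/mol, is higher than that for the difluoromethyl member, 15.4 kcal/mol.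

What remains is the transition state of each member. The bond orders are of Wiberg's kind, in the IAO basis, at B3LYP-D3(BJ)/def2-SVP. The varied group stands on C3. The bond to examine next is C6-C3. In the calculation, C6-C3 at the transition state of the 2-chlorophenyl member, 2.18 Å, is longer than that bond at the transition state of the difluoromethyl member, 2.13 Å. As for progress, the share of its change in bond order that C6-C3 has made at the transition state of the 2-chlorophenyl member, 39%, and that at the transition state of the difluoromethyl member, 41%, are about the same.

The other new bond, C9-O1, joins the carbonyl oxygen to the methylene end of the diene. The optimised structures give this picture of its length: C9-O1 at the transition state of the difluoromethyl member, 2.01 Å, is longer than that bond at the transition state of the 2-chlorophenyl member, 1.88 Å. Its progress differs as well: the share of its change in bond order that C9-O1 has made at the transition state of the 2-chlorophenyl member, 48%, is larger than that at the transition state of the difluoromethyl member, 37%.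

Each transition state also has its place along the path: the transition state of the 2-chlorophenyl member is central, and the transition state of the difluoromethyl member is early. The step ends in the ring products `Clc1ccccc1[C@@H]1OCC=C[C@H]1Cl` and `FC(F)[C@H]1OCC=C[C@@H]1Cl`, and the reaction energy in electronic energy between the separate, relaxed molecules of the two sides at ωB97M-V/def2-TZVP//B3LYP-D3(BJ)/def2-SVP in the gas phase for the 2-chlorophenyl member, -25.5 kcal/mol, is higher than that for the difluoromethyl member, -31.8 kcal/mol.

Which distance at the transition state goes with the barrier in this pair?

In this pair the lower barrier in electronic energy above the separated molecules at ωB97M-V/def2-TZVP//B3LYP-D3(BJ)/def2-SVP in the gas phase goes with the longer C9-O1 distance at the transition state.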